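The reactant `O=[C:3]1[CH:8]=[C:4](c2ccncc2)[C@H:5]1F` carries a fluorine atom and a hydrogen on C5, a pyridine ring on C4, a hydrogen on C8 and a carbonyl oxygen on C3. The reaction as drawn is `O=[C:3]1[CH:8]=[C:4](c2ccncc2)[C@H:5]1F>>O=[C:3]=[CH:8]/[C:4](c1ccncc1)=[CH:5]/F`. The step drawn here, read from left to right, is an electrocyclic ring opening of a cyclobutenone to a vinylketene. The reactant contains a carbocycle of four atoms. Within this ring, C3 is bonded to C8 and to C5, C8 is doubly bonded to C4, and C4 is bonded to C5. C5 is a stereocentre, and the drawing fixes its configuration. The product `O=[C:3]=[CH:8]/[C:4](c1ccncc1)=[CH:5]/F` is an open chain of the same four carbons, with the oxygen on one end and the fluorine on the other. C3-C5 breaks, and the two carbons it joined become the ends of that chain. No new bond links atoms that were apart in the reactant. C3-C8 rises to a double bond, which gives C3 two double bonds, one to oxygen and one to C8. C4-C5 rises to a double bond, and C8-C4 drops to a single bond. C5 is no longer a stereocentre; across C4-C5 the drawing places the fluorine trans to C8 and cis to the pyridine ring. A reaction energy is the difference between the reactant and the product, each at its lowest located minimum; the two levels differ in how the energy is computed, not in the structures: the geometries are those of B3LYP-D3(BJ)/def2-SVP; the comparison is of electronic energies in the gas phase. The reaction energy of this step is -1.4 kcal/mol at B3LYP-D3(BJ)/def2-SVP, -2.1 kcal/mol at B3LYP-D3(BJ)/def2-TZVP: a shift of -0.7 kcal/mol. Over 919 counted steps of this class, the shift has its median at -1.8 kcal/mol; -2.9 kcal/mol to -0.7 kcal/mol holds eight of ten; among those counted, this step lies at the upper end of that span. For a further step of this class, its reaction energy at B3LYP-D3(BJ)/def2-SVP less 1.8 kcal/mol stands for the one at B3LYP-D3(BJ)/def2-TZVP; 1.1 kcal/mol is the margin (how far that span reaches from its median); it is the shift's spread that the margin measures: how near either level comes to the true value is another matter. On this step: -1.4 kcal/mol less 1.8 kcal/mol gives -3.2 kcal/mol, where B3LYP-D3(BJ)/def2-TZVP gives -2.1 kcal/mol; the difference, 1.1 kcal/mol, is inside the margin.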